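`C[CH:8]=[N+:4]=[N-:1].COC[C:6]#[N:9]>>COC[C:6]1=[N:9][N:1]=[N:4][C@H:8]1C`

`C[CH:8]=[N+:4]=[N-:1].C1COC([C:6]#[N:9])O1>>C[C@@H:8]1[N:4]=[N:1][N:9]=[C:6]1C1OCCO1`

The two reactions shown share their class: either one, taken from left to right as drawn, is a 1,3-dipolar cycloaddition of a diazo compound to a cyano group.

Both the methoxymethyl member and the 1,3-dioxolan-2-yl member have one and the same diazo compound on the left-hand side, a chain of C8, N4 and N1 in which C8 carries a methyl group and a hydrogen, N4 a formal positive charge and N1 a formal negative charge. The second molecule on the left-hand side of each member is a nitrile whose cyano group is the triple bond C6-N9. On the right-hand side of each reaction stands one molecule, a five-membered ring of C6, N9, N1, N4 and C8. The ring holds two bonds that the left-hand side lacks: C8-C6 forms, and N1-N9 forms. C8-N4 drops to a single bond, and C6-N9, triple on the left-hand side, is double on the right-hand side. The formal charges on N4 and N1 are gone. The one group that is changed stands on C6: a methoxymethyl group in the methoxymethyl member, a 1,3-dioxolan-2-yl group in the 1,3-dioxolan-2-yl member. On both sides of each reaction it is attached directly to C6, one of the atoms whose bonds change.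

Two reaction energies within 1.0 kcal/mol of each other are too close to call; otherwise the more negative one is named as the lower; right-hand side less left-hand side, taken between the separate, relaxed molecules of the two sides: that is either member's reaction energy; the reaction energies compared are electronic ones, from the single level B3LYP-D3(BJ)/def2-SVP; the four numbers rest on the structures optimised in the gas phase.

The reaction energies in the gas phase are -16.0 kcal/mol (the methoxymethyl member) and -16.9 kcal/mol (the 1,3-dioxolan-2-yl member): too close to call, the difference being 0.9 kcal/mol.

In a conductor-like polarizable continuum model of acetonitrile the reaction energy of the methoxymethyl member is -16.5 kcal/mol and that of the 1,3-dioxolan-2-yl member -17.8 kcal/mol: a difference of 1.3 kcal/mol, and the 1,3-dioxolan-2-yl member lies lower.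

Subtracting the methoxymethyl member's reaction energy from the 1,3-dioxolan-2-yl member's gives the energy of a formal exchange: the 1,3-dioxolan-2-yl member's reaction forwards, the methoxymethyl member's backwards.

The shifts from the gas phase to the conductor-like model of acetonitrile are -0.5 kcal/mol (the methoxymethyl member) and -0.9 kcal/mol (the 1,3-dioxolan-2-yl member); that takes the difference from -0.9 kcal/mol to -1.3 kcal/mol: a change of 0.4 kcal/mol.

The count for this class covers 47 pairs built from 39 reactions: a pair's difference changes by a median of 1.0 kcal/mol, against 1.5 kcal/mol for a reaction energy alone, both as sizes; in eight pairs out of ten the change is 2.3 kcal/mol or less; of 38 pairs with a lower member in the gas phase, that member is still the lower in the conductor-like model of acetonitrile in 26, the other one in 1, and the call is too close in 11; this pair is one of the pairs counted for the class.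

If a pair is a new one of this class, take the difference as it stands in the gas phase and use that value in the conductor-like model of acetonitrile: eight pairs out of ten stay within 2.3 kcal/mol; of the 38 ranked pairs the ranking survives in 26; one reaction energy alone shifts by 1.5 kcal/mol in the median, more than the 1.0 kcal/mol of a difference but short of double; the 2.3 kcal/mol reflects how the differences scatter, not how accurate the continuum model is.

The rule, applied to this pair, misses by 0.4 kcal/mol, within the 2.3 kcal/mol allowed; and a ranking is possible in the conductor-like model of acetonitrile (the 1,3-dioxolan-2-yl member lower) but not in the gas phase.

How often such an estimate holds was counted on some computed cases of the class; for further cases it may hold less often.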